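What has to be made and broken in `CC/[C:6]([CH3:4])=[CH:5]/[C:3](C)=[O:9]>>CC[C:6](=[CH2:4])/[CH:5]=[C:3](/C)[OH:9]`? H4-O9 forms and H4-C4 breaks. H4 starts on the methyl carbon C4 and ends on the oxygen O9, and the atoms between these two ends are C6, C5 and C3. Is that the whole account of the bonds? The drawn structures say it is not: C4-C6 rises to a double bond, C5-C3 rises to a double bond, C6-C5 drops to a single bond and C3-O9 drops to a single bond. The ethyl group on C6 and the methyl group on C3 are carried along as drawn.

As drawn, from left to right, this step is a [1,5] sigmatropic shift of hydrogen from a methyl group, cis to the carbonyl group, to the oxygen of an enone or enal, giving a dienol.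

Before any number, a sceptic asks where the structures come from. The saddle point and the minima on both sides were optimised at B3LYP-D3(BJ)/def2-SVP, and each other level named here is a single point on those geometries. Three things stay open. How high is the barrier at that level? What is the reaction energy? And how far do these numbers differ from level to level?

For what comes next, energies are given in electronic energy at B3LYP-D3(BJ)/def2-SVP in the gas phase, unless something else is named, and a barrier is counted from the reactant at its lowest located minimum. The step from the enone to the dienol faces a barrier of 27.7 kcal/mol in electronic energy above the reactant at its lowest located minimum at B3LYP-D3(BJ)/def2-SVP in the gas phase. For the two ends of the step, the calculation gives an 11.8 kcal/mol reaction energy in electronic energy between the separate, relaxed molecules of the two sides at B3LYP-D3(BJ)/def2-SVP in the gas phase.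

These two numbers belong to one level. What has to be known next is what stands at another. Keep the geometries and change the basis set alone, to B3LYP-D3(BJ)/def2-TZVP. The step then carries a barrier of 28.6 kcal/mol in electronic energy above the reactant at its lowest located minimum at B3LYP-D3(BJ)/def2-TZVP//B3LYP-D3(BJ)/def2-SVP in the gas phase. For its two ends, this single point brings an 11.0 kcal/mol reaction energy in electronic energy between the separate, relaxed molecules of the two sides at B3LYP-D3(BJ)/def2-TZVP//B3LYP-D3(BJ)/def2-SVP in the gas phase. How large is the shift in the barrier? Going from B3LYP-D3(BJ)/def2-SVP to B3LYP-D3(BJ)/def2-TZVP//B3LYP-D3(BJ)/def2-SVP, in electronic energy in the gas phase, moves the barrier, counted from the reactant at its lowest located minimum, by 0.9 kcal/mol, which counts as about the same.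

One test remains, with another functional on that same basis set: M06-2X/def2-TZVP. On the same saddle point, the calculation now has a barrier of 30.3 kcal/mol in electronic energy above the reactant at its lowest located minimum at M06-2X/def2-TZVP//B3LYP-D3(BJ)/def2-SVP in the gas phase. The two ends of the step come with a 9.5 kcal/mol reaction energy in electronic energy between the separate, relaxed molecules of the two sides at M06-2X/def2-TZVP//B3LYP-D3(BJ)/def2-SVP in the gas phase. And what is the shift against the level of the geometry? Going from B3LYP-D3(BJ)/def2-SVP to M06-2X/def2-TZVP//B3LYP-D3(BJ)/def2-SVP, in electronic energy in the gas phase, raises the barrier, counted from the reactant at its lowest located minimum, by 2.6 kcal/mol.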